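Student: When somebody quotes a barrier for this cycloaddition, how far does the figure depend on the level that produced it?

Start with the drawn structures. The whole step is `C/[CH:8]=[N+:5](/C)[O-:6].N#C[C:1]#[C:7]C#N>>C[C@H:8]1[N:5](C)[O:6][C:7](C#N)=[C:1]1C#N`. In `C/[CH:8]=[N+:5](/C)[O-:6]` the carbon C8 carries a methyl group and one hydrogen and is doubly bonded to N5; N5 holds a methyl group and a formal positive charge, and its neighbour O6 holds the formal negative charge. In `N#C[C:1]#[C:7]C#N` the triple bond C1-C7 has a cyano group at each end, and its two carbons are alike as drawn.

Which bonds must change to reach `C[C@H:8]1[N:5](C)[O:6][C:7](C#N)=[C:1]1C#N`? C8-C1 forms and O6-C7 forms. C8-N5 drops to a single bond, and the triple bond C1-C7 becomes the double bond of the product. The two formal charges are gone in the product. At the saddle point the reacting atoms C8, N5, O6, C7 and C1 form a ring of five atoms.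

The saddle point and the minima on both sides were optimised at B3LYP-D3(BJ)/def2-SVP in the gas phase; every other level named below is a single point on those structures. Two questions are open. How high is the barrier at each level? And how much does each of the other levels differ from the geometry's own?

Before any energy, a convention: unless something else is named, an energy here is an electronic energy at B3LYP-D3(BJ)/def2-SVP in the gas phase, and a barrier is counted from the separated molecules.

Now the barriers. For the geometry's own level the calculation gives a barrier in electronic energy above the separated molecules at B3LYP-D3(BJ)/def2-SVP in the gas phase that comes to 1.3 kcal/mol. With the same functional name and the next basis set comes a barrier in electronic energy above the separated molecules at B3LYP-D3(BJ)/def2-TZVP//B3LYP-D3(BJ)/def2-SVP in the gas phase that comes to 5.2 kcal/mol. The third level yields a barrier in electronic energy above the separated molecules at ωB97M-V/def2-TZVP//B3LYP-D3(BJ)/def2-SVP in the gas phase that comes to 4.3 kcal/mol. The fourth level has a barrier in electronic energy above the separated molecules at ωB97X-D/def2-SVP//B3LYP-D3(BJ)/def2-SVP in the gas phase that comes to 2.7 kcal/mol.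

What does the step release once the ring has closed? The computed answer at the geometry's own level is a reaction energy of -47.4 kcal/mol in electronic energy between the separate, relaxed molecules of the two sides at B3LYP-D3(BJ)/def2-SVP in the gas phase. Next stands a reaction energy of -41.7 kcal/mol in electronic energy between the separate, relaxed molecules of the two sides at B3LYP-D3(BJ)/def2-TZVP//B3LYP-D3(BJ)/def2-SVP in the gas phase. Then we have a reaction energy of -52.7 kcal/mol in electronic energy between the separate, relaxed molecules of the two sides at ωB97M-V/def2-TZVP//B3LYP-D3(BJ)/def2-SVP in the gas phase. The fourth entry is a reaction energy of -54.9 kcal/mol in electronic energy between the separate, relaxed molecules of the two sides at ωB97X-D/def2-SVP//B3LYP-D3(BJ)/def2-SVP in the gas phase.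

That leaves your question proper, the shifts of the barrier, in the same order of levels. Set against B3LYP-D3(BJ)/def2-SVP, B3LYP-D3(BJ)/def2-TZVP//B3LYP-D3(BJ)/def2-SVP raises the barrier, counted from the separated molecules, by 3.9 kcal/mol, both in electronic energy in the gas phase. Set against B3LYP-D3(BJ)/def2-SVP, ωB97M-V/def2-TZVP//B3LYP-D3(BJ)/def2-SVP raises the barrier, counted from the separated molecules, by 3.1 kcal/mol, both in electronic energy in the gas phase. Set against B3LYP-D3(BJ)/def2-SVP, ωB97X-D/def2-SVP//B3LYP-D3(BJ)/def2-SVP raises the barrier, counted from the separated molecules, by 1.4 kcal/mol, both in electronic energy in the gas phase.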